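`O=[S@:9]1[CH2:2][C:8](Oc2ccccc2)=[CH:3][CH2:5][O:1]1`

A phenoxy group sits on C8 and an exocyclic oxygen sits on S9 in the reaction `O=[S@:9]1[CH2:2][C:8](Oc2ccccc2)=[CH:3][CH2:5][O:1]1>>O=[S:9]=[O:1].c1ccc(O[C:8](=[CH2:2])[CH:3]=[CH2:5])cc1`.

The step drawn here, read from left to right, is a retro-hetero-Diels-Alder loss of sulfur dioxide from a sultine to a diene.

What is the starting molecule? The sultine `O=[S@:9]1[CH2:2][C:8](Oc2ccccc2)=[CH:3][CH2:5][O:1]1` is a six-membered ring whose members run from S9 to C2, C8, C3, C5 and O1, and from O1 back to S9. S9 is a stereocentre: it carries the exocyclic oxygen and is bonded to C2 and O1. C2 is a methylene carbon between S9 and C8, and C5 is a methylene carbon between C3 and O1. C3 bears one hydrogen, and the bond from C3 to C8 is drawn double.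

Which bonds change? C2-S9 breaks, and C5-O1 breaks. C8-C3 drops to a single bond. C2-C8 rises to a double bond, C3-C5 rises to a double bond, and O1-S9 rises to a double bond.

What is new in the products? S9 and O1 leave the ring as sulfur dioxide, `O=[S:9]=[O:1]`, in which S9 now bears two doubly bonded oxygens. The four carbons C2, C8, C3 and C5 make up the open chain of the diene `[CH2:5]=[CH:3][C:8](=[CH2:2])Oc1ccccc1`, with methylene ends at C2 and C5.

Both barriers count from the reactant at its lowest located minimum, at B3LYP-D3(BJ)/def2-SVP, with geometries and harmonic frequencies of that level, as an ideal gas at 298.15 K and 1 atm; in this class one molecule passes through the saddle point. Zero-point energy, thermal enthalpy and entropy all change on the way up; the first two changes, and minus the temperature times the third, make the electronic barrier a free energy of activation. This step's barrier goes from 17.7 kcal/mol in electronic energy to 15.8 kcal/mol in free energy: by -1.9 kcal/mol. -0.3 kcal/mol is the entropy term by itself: translation and nearly all rotation of the single molecule carry through to the saddle point unchanged. 324 of this class's steps give a median correction of -1.9 kcal/mol; their middle four fifths span -2.3 kcal/mol to -1.2 kcal/mol; the step told here lies inside that range. A margin of 0.7 kcal/mol around the electronic barrier less 1.9 kcal/mol took in at least four in five of these steps: keep it for a further step. Here: 15.8 kcal/mol with the median correction, 15.8 kcal/mol by the calculation: 0.0 kcal/mol apart, inside the margin.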